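`CC[C:8](C)=[C:3]=O.CCC[CH:5]=[O:6]>>CCC[C@H:5]1[C@:8](C)(CC)[C:3](=O)[O:6]1`

`CC[C:8](C)=[C:3]=O.FC(F)[CH:5]=[O:6]>>CC[C@@:8]1(C)[C:3](=O)[O:6][C@@H:5]1C(F)F`

Read from left to right, both reactions drawn here are of one class: each is a [2+2] cycloaddition of a ketene with a carbonyl compound to a beta-lactone.

The single change between the two structures is the group on C5: the propyl member carries a propyl group there, and the difluoromethyl member carries a difluoromethyl group. The ketene is common to both members. Its C8 bears a methyl and an ethyl group, and its central carbon, C3, bears the terminal oxygen. The aldehyde partner is butanal in the propyl member and difluoroacetaldehyde in the difluoromethyl member; in each, C5 bears one hydrogen and is double-bonded to O6. In both reactions C8-C5 forms, joining the substituted ketene carbon to the aldehyde carbon, and C3-O6 forms, joining the central ketene carbon to the aldehyde oxygen. C8-C3 drops to a single bond, C5-O6 drops to a single bond, and the drawing shows no bond that breaks outright. The varied group therefore stands directly on an atom that takes up a new bond. Each product contains a four-membered ring. That ring runs through C8, C3, O6 and C5; C3 retains its carbonyl oxygen outside the ring, C8 holds the methyl and ethyl groups, and C5 holds the hydrogen and the varied group.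

The two barriers have the same kind of zero: the separated molecules; which barrier is the lower is said only for gaps over 1.0 kcal/mol; the numbers compared are electronic energies in the gas phase; no structure is optimised anew for either level: the geometries are those of B3LYP-D3(BJ)/def2-SVP.

At B3LYP-D3(BJ)/def2-SVP one finds a barrier of 22.3 kcal/mol for the propyl member and of 18.3 kcal/mol for the difluoromethyl member; the gap is 4.0 kcal/mol, and the lower barrier is the difluoromethyl member's.

At ωB97M-V/def2-TZVP the calculation gives 25.5 kcal/mol for the propyl member and 20.7 kcal/mol for the difluoromethyl member: the two lie 4.8 kcal/mol apart, and the difluoromethyl member has the lower barrier.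

The change from B3LYP-D3(BJ)/def2-SVP to ωB97M-V/def2-TZVP moves the propyl member's barrier by +3.2 kcal/mol and the difluoromethyl member's by +2.4 kcal/mol; taken as the difluoromethyl member's barrier less the propyl member's, the gap is -4.0 kcal/mol at B3LYP-D3(BJ)/def2-SVP and -4.8 kcal/mol at ωB97M-V/def2-TZVP, a move of 0.8 kcal/mol.

Taking the counted pairs of the class together, 461 pairs of 357 reactions, a barrier's move has a median size of 4.7 kcal/mol, a gap's move one of 0.7 kcal/mol, and eight of ten gaps move by no more than 1.5 kcal/mol; the order that is called at B3LYP-D3(BJ)/def2-SVP, in 338 pairs, stands at ωB97M-V/def2-TZVP in 306, is turned round in 4 and is too close to call in 28; this pair is among those counted.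

When a further pair of the class is taken up, take the gap at B3LYP-D3(BJ)/def2-SVP as the estimate of the gap at ωB97M-V/def2-TZVP, usually to within 1.5 kcal/mol; the barriers themselves move at least twice as far: 4.7 kcal/mol in the median against 0.7 kcal/mol; the 1.5 kcal/mol comes from the spread of the gaps' moves and says nothing of the error of either level.

With 0.8 kcal/mol, the move of this pair's gap lies within the allowance of 1.5 kcal/mol; the order of the two holds, with the difluoromethyl member the lower at B3LYP-D3(BJ)/def2-SVP as at ωB97M-V/def2-TZVP.

How often such an estimate holds was counted on some computed cases of the class; for further cases it may hold less often.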